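The bonds to be made and broken, named by their atom labels, are read from the drawn step `C/[N:2]=[C:1](\C)[CH-:9][N+:5]#[C:7]C1CC1>>C[n:2]1[c:1](C)[cH:9][n:5][c:7]1C1CC1`.

The step drawn here, read from left to right, is a ring closure of a C-imidoyl nitrile ylide to an imidazole.

One bond is new on the product side, C7-N2, and no connection between labelled atoms is gone. The reactant is an open chain whose labelled atoms run N2, C1, C9, N5, C7. N2 and C1 are joined by a double bond, and N5 and C7 by a triple bond. C9 carries a formal negative charge and one hydrogen, N5 carries a formal positive charge, and the molecule as a whole is neutral. At one end of the labelled chain, N2 bears a methyl group; at the other end, C7 bears a cyclopropyl group. C1 bears a further methyl group. The new bond C7-N2 joins the two ends of the labelled chain. The product is a neutral imidazole, a five-membered ring that holds two nitrogen atoms. In a drawing of that ring with localised bonds, C1-N2 drops to a single bond and C9-C1 rises to a double bond. The triple bond C7-N5 becomes a double bond in the same step. The formal charges on C9 and N5 are gone on the product side.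

Geometries, harmonic frequencies and energies are all computed at B3LYP-D3(BJ)/def2-SVP in the gas phase; the two reaction energies told here are taken between the reactant and the product, each at its lowest located minimum, as the product side's energy less the reactant side's; the class is one in which one molecule becomes another; free energies are for ideal gases at 298.15 K, each species at 1 atm. In electronic energy the reaction energy is -59.3 kcal/mol, in free energy -56.1 kcal/mol: this step's correction comes to +3.2 kcal/mol. The number of molecules stays the same, so translation and nearly all rotation carry over: the entropy term alone comes to +1.2 kcal/mol; the remaining +2.0 kcal/mol of the correction comes from zero-point energy and thermal enthalpy. Class aside, over 14,077 computed steps in which one molecule becomes another, none larger than 26 non-hydrogen atoms, the correction has a median of 0.0 kcal/mol, and four in five lie between -1.7 kcal/mol and +2.8 kcal/mol; so a step of no known class is estimated by its electronic reaction energy unchanged, with 2.8 kcal/mol as the margin. For the 43 steps counted in this class alone the correction has a median of +4.9 kcal/mol and spans +4.0 kcal/mol to +5.7 kcal/mol in four cases of five; this step lies under that range. For a further step of the class: add 4.9 kcal/mol to its electronic reaction energy to obtain the one in free energy; margin 0.9 kcal/mol (how far that range reaches from its median); it is the correction's spread that the margin measures: how accurate the reaction energy is at this level is another matter. Here the rule by the count of molecules leaves -59.3 kcal/mol as it stands, and the calculation gives -56.1 kcal/mol: a gap of 3.2 kcal/mol, outside that rule's margin of 2.8 kcal/mol. Worked with the class's median, -59.3 kcal/mol plus 4.9 kcal/mol comes to -54.4 kcal/mol, 1.7 kcal/mol from the computed -56.1 kcal/mol, outside the class's margin of 0.9 kcal/mol; here the class's rule comes nearer.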